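Notes to self on one step. The forecaster could see the two structures, the bonds that change, the level, the medium and what was asked; it saw no number of the calculation. The step as drawn: `C=CC[N+:6](=[CH2:2])[O-:4].CN(C)C(=O)[CH:3]=[CH2:1]>>C=CC[N:6]1[CH2:2][C@H:3](C(=O)N(C)C)[CH2:1][O:4]1`. As drawn, from left to right, this step is a 1,3-dipolar cycloaddition of a nitrone to an alkene. Partner A is `C=CC[N+:6](=[CH2:2])[O-:4]`, which bears C2, O4 and N6, and partner B is `[CH2:1]=[CH:3]C(=O)N(C)C`, which bears C1 and C3.

Read the drawing carefully. In partner A, N6 carries a formal plus charge and an allyl group, has a double bond to the methylene carbon C2, and has a single bond to O4, which carries a formal minus charge. In partner B, C3 carries the dimethylamide group and has a double bond to the methylene end C1. Two bonds form, C2-C3 and O4-C1, and they close a five-membered ring of N6, C2, C3, C1 and O4. C2-N6 and C3-C1 each drop to a single bond. The allyl double bond stands unchanged in the product, and the drawing of the product fixes a stereocentre at C3.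

Now the forecast. The forecaster reasoned that the amide group would make the alkene poor in electrons. It reasoned that C1 would be the more electrophilic carbon. The oxygen end of the dipole should then engage C1 most strongly. The forecaster thought C2-C3 would develop more slowly because of the dimethylamide group on C3 and because of an electronic push toward the terminus. It expected O4-C1 to be the shorter of the two forming bonds, and it guessed a figure for each. Both bonds should still be long at the saddle point, with the ring far from closed. The forecaster concluded that the transition state would lie early on the path. The forecaster judged the barrier from the unsubstituted dipole carbon and from an amide standing in place of a stronger acceptor.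

On to the calculation. The setting, unless another is named: electronic energy, ωB97M-V/def2-TZVP//B3LYP-D3(BJ)/def2-SVP, the gas phase, with a barrier measured from the separated molecules. The path has a single stage. The transition state located is endo, with the amide carbonyl group s-cis to the C3-C1 double bond, and its reacting atoms form a ring of five atoms. The step has a barrier of 4.1 kcal/mol at ωB97M-V/def2-TZVP//B3LYP-D3(BJ)/def2-SVP in the gas phase, in electronic energy, above the separated molecules. The blind forecast of 14.0 kcal/mol for the barrier in electronic energy above the separated molecules at ωB97M-V/def2-TZVP//B3LYP-D3(BJ)/def2-SVP in the gas phase was 9.9 kcal/mol too high. Over the whole step, from partners to ring, there is a -36.7 kcal/mol reaction energy at ωB97M-V/def2-TZVP//B3LYP-D3(BJ)/def2-SVP in the gas phase, in electronic energy, between the separate, relaxed molecules of the two sides.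

Two more energies belong beside the barrier. Bending each partner into its saddle-point shape has a price: the electronic distortion energy of partner A at B3LYP-D3(BJ)/def2-SVP in the gas phase, 15.1 kcal/mol, is larger than that of partner B, 9.3 kcal/mol. Opposite that price stands an electronic interaction energy of -25.8 kcal/mol between the two distorted partners at the transition state at B3LYP-D3(BJ)/def2-SVP in the gas phase.

Frontier orbitals come next. Partner A has the HOMO of partner A at -6.1 eV at B3LYP-D3(BJ)/def2-SVP and the LUMO of partner A at -0.7 eV at B3LYP-D3(BJ)/def2-SVP. Partner B has the HOMO of partner B at -6.5 eV at B3LYP-D3(BJ)/def2-SVP and the LUMO of partner B at -1.1 eV at B3LYP-D3(BJ)/def2-SVP. Pairing them across the two molecules, the gap from the HOMO of partner B to the LUMO of partner A at B3LYP-D3(BJ)/def2-SVP, 5.9 eV, is larger than the gap from the HOMO of partner A to the LUMO of partner B at B3LYP-D3(BJ)/def2-SVP, 5.0 eV.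

Where has charge gone, and how far has each bond come? By bond order is meant the Wiberg bond order in the IAO basis, by charge the IAO charge, at B3LYP-D3(BJ)/def2-SVP. In the calculation, partner A has given up 0.07 e of charge at the transition state, and partner B has taken up 0.07 e of charge at the transition state.

Now the geometry of the new bonds. The optimised structure has C2-C3 at 2.23 Å at the transition state. The forecast of 2.30 Å for C2-C3 was 0.07 Å too long, which counts as a hit. The other new bond stands with O4-C1 at 1.96 Å. The forecast of 2.12 Å for O4-C1 was 0.16 Å too long. For scale, the finished ring has C2-C3 at 1.56 Å at the product end of the path and O4-C1 at 1.44 Å.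

Bond orders complete the view of the saddle point. The new bonds appear as C2-C3 with a bond order of 0.36 at the transition state and O4-C1 with a bond order of 0.45. The drawn double bonds of the partners appear as C2-N6 with a bond order of 1.40 and C3-C1 with a bond order of 1.43, and the bond between nitrogen and oxygen as N6-O4 with a bond order of 1.19. Measured against the finished ring, C2-C3 has made 36% of its change in bond order, and O4-C1 has made 45% of its change in bond order. The two forming bonds have made 41% of their change in bond order on average. As for the look of the saddle point, the blind forecast that the transition state would be early does not hold: the saddle point is central.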